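Start with what sits on the reacting atoms, class, in the reaction as drawn: `CO[Si](OC)(OC)[C@@H:3]([C:4]#[CH:8])[O:2][CH:7]=[CH2:6]>>CO[Si](OC)(OC)[CH:3]=[C:4]=[CH:8][CH2:6][CH:7]=[O:2]`. What does C3 carry? It carries four groups: a trimethoxysilyl group bound through silicon, a hydrogen, the oxygen O2 and the alkyne carbon C4, and the drawing gives C3 a defined configuration. The three methoxy groups stand on silicon, so they sit next to C3 and on no reacting atom themselves. On one side of C3 you find the alkyne: C4 bears no hydrogen, and C8 is its terminal carbon with one hydrogen. On the other side, O2 links C3 to a vinyl group, in which C7 bears one hydrogen and C6 is a methylene end. Read along the drawn chain and you pass C6, C7, O2, C3, C4 and C8, and the trimethoxysilyl group is the one substituent on it other than hydrogen.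

As drawn, from left to right, this step is a propargyl Claisen-type [3,3]-sigmatropic rearrangement to an allene.

What must change between the two structures? Go through them bond by bond, and you will see that one bond forms and one breaks. C6 and C8, the two ends of the chain, stand unbonded in the reactant and are joined in the product, so the new bond is C6-C8. C3 and O2 are joined in the reactant and apart in the product, so O2-C3 breaks. What happens on the oxygen side? C7-O2 rises to a double bond and C6-C7 drops to a single bond, which leaves an aldehyde group with C7 as its carbon and O2 as its oxygen. And on the alkyne side? C3-C4 rises to a double bond, and C4-C8 goes from a triple to a double bond, so C3, C4 and C8 now make up the allene.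

Now look at where the groups end up in the product. C3 still carries the trimethoxysilyl group and its hydrogen, and it is now an end of the allene. C8, the other end, carries its hydrogen and the methylene carbon C6, and C6 in turn is bound to the aldehyde carbon C7. At the saddle point the reacting atoms form a ring of six atoms: C3, C4, C8, C6, C7 and O2.

At B3LYP-D3(BJ)/def2-SVP in the gas phase: electronic energies, counted from the minimum at the reactant end of the path; a bond's progress is the share made of its change in Wiberg bond order between the path's two ends. 22.0 kcal/mol is the barrier, -32.0 kcal/mol the reaction energy. At the saddle point C6-C8 measures 2.40 Å (bond order 0.24) and O2-C3 measures 1.85 Å (bond order 0.50). There the two forming and breaking bonds have come 35% of their way on the mean; in its class, 120 steps computed alike, the median is 38% and eight of ten lie between 32% and 41%: this step lies inside that span. Of these steps the half with a reaction energy of -24.9 kcal/mol or under has its saddle points at a median of 37%, the other half at 40%: in this class the bonds have come less far at the saddle points of the more downhill steps; this step is of the more downhill half. Beside two other classes computed alike, from the most downhill on, each with its median reaction energy and the median of how far the bonds have come at its saddle points: 166 steps of the kind an intramolecular Diels-Alder reaction: -36.3 kcal/mol, 35%; this step's own class, 120 steps: -24.9 kcal/mol, 38%; 71 steps of the kind a 1,3-dipolar cycloaddition of nitrous oxide to an alkene: +0.9 kcal/mol, 42%. A next step of this step's class has 6 points to allow for around the class's median: eight of ten or more of its steps keep within that; less far the more downhill that next step is. At the more reliable ωB97M-V/def2-TZVP the median reaction energy for the 1,3-dipolar cycloaddition of nitrous oxide to an alkene would be about -5 kcal/mol in place of +0.9 kcal/mol, so over half of the steps counted for it are downhill, not uphill.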